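`Clc1ccc([N:1]=[N+:6]=[N-:3])cc1.Fc1cc(F)cc([C:5]#[N:7])c1`

What does exchanging the group on C5 do to the barrier and to the transition state when an aryl azide and a nitrile join into a ring?

Both reactions use the same azide, `[N-]=[N+]=Nc1ccc(Cl)cc1`, and in both its two end nitrogens meet the carbon-nitrogen triple bond of a nitrile, as drawn for the 3,5-difluorophenyl member: `Clc1ccc([N:1]=[N+:6]=[N-:3])cc1.Fc1cc(F)cc([C:5]#[N:7])c1>>Fc1cc(F)cc(-[c:5]2[n:1](-c3ccc(Cl)cc3)[n:6][n:3][n:7]2)c1`. N1, the azide nitrogen that carries the aryl ring, bonds to C5, and N3, the other end of the azide, bonds to N7. Two bonds form in both reactions, N1-C5 and N3-N7. Each product holds a five-membered ring of one carbon and four nitrogens.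

What differs is the group on C5: a 3,5-difluorophenyl ring in `[N:7]#[C:5]c1cc(F)cc(F)c1`, a 1,3-dioxolan-2-yl ring in `[N:7]#[C:5]C1OCCO1`. The change sits directly on C5, an atom that gains a bond. How high is each barrier? How far has each forming bond come at the transition state, and how evenly? Where does each step end?

The setting, unless another is named: electronic energy, ωB97M-V/def2-TZVP//B3LYP-D3(BJ)/def2-SVP, the gas phase, with a barrier measured from the separated molecules. In the calculation, going from the 3,5-difluorophenyl member to the 1,3-dioxolan-2-yl member lowers the barrier in electronic energy above the separated molecules at ωB97M-V/def2-TZVP//B3LYP-D3(BJ)/def2-SVP in the gas phase by 3.0 kcal/mol, from 25.5 kcal/mol to 22.5 kcal/mol.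

Now the two transition states. Bond orders are Wiberg bond orders in the IAO basis, at B3LYP-D3(BJ)/def2-SVP. The group stands on C5. The bond to look at next is N1-C5, then N3-N7. The optimised structures have 1.94 Å for N1-C5 and 2.02 Å for N3-N7 at the transition state of the 3,5-difluorophenyl member, and 1.93 Å for N1-C5 and 2.08 Å for N3-N7 at the transition state of the 1,3-dioxolan-2-yl member. Set against each other, the two members are about the same in the N1-C5 distance and the mean share of their change in bond order that the two forming bonds have made, all at the transition state. At the other forming bond, N3-N7 at the transition state of the 1,3-dioxolan-2-yl member, 2.08 Å, is longer than that bond at the transition state of the 3,5-difluorophenyl member, 2.02 Å.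

How evenly do the two bonds change in each member? At the transition state of the 3,5-difluorophenyl member, N1-C5 and N3-N7 are about equally far along, with a synchronicity of 0.98 at the transition state of the 3,5-difluorophenyl member. At the transition state of the 1,3-dioxolan-2-yl member, N1-C5 and N3-N7 are about equally far along, with a synchronicity of 0.93 at the transition state of the 1,3-dioxolan-2-yl member. Along the path, the transition state is early in both members.

Where does the step end? The reaction energy in electronic energy between the separate, relaxed molecules of the two sides at ωB97M-V/def2-TZVP//B3LYP-D3(BJ)/def2-SVP in the gas phase for the 1,3-dioxolan-2-yl member, -33.6 kcal/mol, is lower than that for the 3,5-difluorophenyl member, -30.8 kcal/mol.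

And the barriers at the geometry's own level? The barrier in electronic energy above the separated molecules at B3LYP-D3(BJ)/def2-SVP in the gas phase for the 3,5-difluorophenyl member, 21.1 kcal/mol, is higher than that for the 1,3-dioxolan-2-yl member, 16.8 kcal/mol.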